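Question: for the step `COC(=O)C[C:3]#[N+:6][S-:7].C/[CH:2]=[CH:9]/CC#N>>COC(=O)C[C:3]1=[N:6][S:7][C@@H:9](CC#N)[C@@H:2]1C`, which bonds change between the labelled atoms, and how far does its barrier move between two kinds of calculation on one set of geometries?

In the first molecule, C3 carries a methylene group, and that methylene group carries the methyl ester group. C3 is triply bonded to N6, which bears the formal positive charge, and N6 is bonded to S7, the end atom of the chain, which bears the formal negative charge. In the second molecule, C2 and C9 are joined by a double bond drawn trans. Each of these two carbons bears one hydrogen; C2 also bears a methyl group, and C9 a cyanomethyl group.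

As drawn, from left to right, this step is a 1,3-dipolar cycloaddition of a nitrile sulfide to an alkene.

C3 and S7, the two ends of the chain, are the atoms that take up the alkene carbons. C3-C2 forms at the carbon with the methyl group, and S7-C9 forms at the carbon with the cyanomethyl group. Two bonds form, and none breaks. C3-N6 drops to a double bond, and C2-C9 drops to a single bond. All atoms of both molecules stand in the product, which is drawn with no formal charges.

New in the product is a five-membered ring of C3, N6, S7, C9 and C2, with the ester side chain outside it on C3. C2 and C9 are now drawn as stereocentres.

Both barriers are electronic energies in the gas phase, counted from the complex of the two partners, on geometries from B3LYP-D3(BJ)/def2-SVP. A complex of the two molecules lies 13.5 kcal/mol below them at B3LYP-D3(BJ)/def2-SVP, and the saddle point 0.2 kcal/mol below them: counted from the separated molecules the barrier would be negative, so the barriers here count from the complex. The depth of the complex is no sharp number here: in a double-zeta basis close partners borrow each other's basis functions, and that lowers both the complex and the transition state by a few kcal/mol against the separated molecules. This step's barrier is 13.3 kcal/mol at B3LYP-D3(BJ)/def2-SVP and 16.5 kcal/mol at ωB97M-V/def2-TZVP: it moves by +3.2 kcal/mol. The class's own record, 667 steps computed alike: a median move of +2.8 kcal/mol, eight of ten from +1.7 kcal/mol to +4.0 kcal/mol: this step lies inside that span. In eight of ten or more of these steps the class's median, added to the barrier at B3LYP-D3(BJ)/def2-SVP, gave the barrier at ωB97M-V/def2-TZVP to within 1.2 kcal/mol: on a next step of the class computed alike allow for that much. This step's own sum, 16.1 kcal/mol, misses its barrier at ωB97M-V/def2-TZVP by 0.4 kcal/mol: within the allowance; taken as it is, the barrier at B3LYP-D3(BJ)/def2-SVP misses that at ωB97M-V/def2-TZVP by 3.2 kcal/mol; this step is itself among the 667 steps counted.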